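In `C[c:3]1[n:10][n:8][cH:9][n:2][n:11]1.C[C:7](C)=[CH2:6]>>C[C@:3]12[N:10]=[N:8][C@H:9]([N:2]=[N:11]1)[CH2:6][C:7]2(C)C`, which bonds have to be made and broken, starting from C3-C7 and C9-C6?

The step drawn here, read from left to right, is a Diels-Alder reaction of an azine with an alkene or allene.

Two bonds form: C3-C7 and C9-C6. No pair of atoms loses its bond outright; what the drawing takes away is bond order. Two molecules stand on the left. The ring molecule `C[c:3]1[n:10][n:8][cH:9][n:2][n:11]1` has six ring atoms, four nitrogen and two carbon, with C3 and C9 at opposite positions. C3 carries a methyl group and C9 a hydrogen. The partner `[CH2:6]=[C:7](C)C` is an alkene with two methyl groups on C7 and two hydrogens on C6, its methylene end. The new bond C3-C7 joins the ring carbon with the methyl group to the carbon with two methyl groups, and C9-C6 joins the ring carbon with the hydrogen to the methylene end. C7-C6 drops to a single bond. In the ring, C3-N10, C3-N11, N2-C9 and N8-C9 each drops to a single bond, while N10-N8 rises to a double bond and N11-N2 rises to a double bond. One molecule stands on the right, `C[C:7]1(C)[CH2:6][C@H:9]2[N:2]=[N:11][C@:3]1(C)[N:10]=[N:8]2`, a bicyclic product with two bridgehead carbons joined by three bridges of two atoms each. C3 and C9 are the bridgeheads; C7 and C6 make up one bridge, and the two nitrogen pairs make up the others.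

In this class two molecules become one; everything here is at B3LYP-D3(BJ)/def2-SVP in the gas phase, the geometries and harmonic frequencies too; each reaction energy is the difference between the separate, relaxed molecules of the two sides: what the product side has, less what the reactant side has. The electronic reaction energy of this step, -19.8 kcal/mol, becomes -15.0 kcal/mol with zero-point energy: the correction amounts to +4.8 kcal/mol. The correction is a change in zero-point energy, the energy that every vibration keeps even at absolute zero: one molecule made from two has more vibrations than the two had together. Taking every class together, over 22,029 computed steps in which two molecules become one, none larger than 28 non-hydrogen atoms, +4.5 kcal/mol is the median correction, and from +3.4 kcal/mol to +5.6 kcal/mol lie four in five; without a class to go by, the estimate is the electronic reaction energy plus 4.5 kcal/mol, give or take 1.1 kcal/mol. That margin comes from the classes counted, most of them cycloadditions, and holds less often outside them. The 586 steps counted for this class have their median correction at +4.1 kcal/mol, and four in five of the corrections lie between +3.6 kcal/mol and +4.6 kcal/mol; the step told here stands over that range. The class's rule gives a further step's reaction energy with zero-point energy as its electronic reaction energy plus 4.1 kcal/mol, give or take 0.5 kcal/mol (how far that range reaches from its median); the margins told here describe the correction's spread, not the reaction energy's accuracy. Here the rule by the count of molecules yields -15.3 kcal/mol and the calculation -15.0 kcal/mol: a gap of 0.3 kcal/mol, inside that rule's margin of 1.1 kcal/mol. Worked with the class's median, -19.8 kcal/mol plus 4.1 kcal/mol comes to -15.7 kcal/mol, 0.7 kcal/mol from the computed -15.0 kcal/mol, outside the class's margin of 0.5 kcal/mol; here the coarser rule comes nearer.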